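How high is the barrier when the trifluoromethyl radical meets this substrate, and how long is the new bond at the transition state?

Start with the drawing: `C/C=C(/C(O[C@H](C[C@@]1([C@@H]2[C@](C(CC[C@H]2C(=O)[C@@H](C)CC)=C)([C@@H](O)C(=O)[C:8]1=[CH2:6])C)C)[C@]1(O)COC(C1)=O)=O)C.F[C:3](F)F>>[C@@]1([C@H](OC(/C(C)=C/C)=O)C[C@@]2(C)[C:8]([CH2:6][C:3](F)(F)F)C([C@@H]([C@@]3([C@@H]2[C@H](C([C@@H](C)CC)=O)CCC3=C)C)O)=O)(O)COC(=O)C1`. In the substrate, C8 carries the double bond to the methylene carbon C6. C8 is also bonded to a ketone carbonyl carbon and to a ring carbon bearing a methyl group. C6 carries only its two hydrogens, and C3 carries three fluorine atoms. One new bond forms, C6-C3, and C8-C6 becomes a single bond. As drawn, the product has its unpaired electron on C8.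

What happens here is an attack of a carbon radical at the unsubstituted end of an alkene that bears a carbonyl group.

The forecaster reasoned that this radical should add to ordinary alkenes with almost no intrinsic barrier. The pull of the carbonyl group on the alkene and the stabilisation of the radical at C8 were expected to largely cancel. A large substrate rich in oxygen and hydrogen atoms should hold the radical weakly before attack. Part of that binding would have to be given up at the saddle point, so the barrier should exceed the very small value expected from separated partners. A strong release of energy and a low barrier should mean an early transition state with a long forming bond.

The origin of both geometries and energies is OrbMol v2, which is a neural network potential.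

Barriers start from the partners' complex, as gas-phase electronic energy.

The double bond of the substrate shows C8-C6 measuring 1.33 Å at the path's reactant end and a C8-C6 distance of 1.34 Å in the transition structure. The bond being made shows C6-C3 of length 2.54 Å in the transition structure. The guess of 2.38 Å for C6-C3 was 0.16 Å too short. The optimised product has a C6-C3 distance of 1.52 Å at the end of the path and a C8-C6 distance of 1.50 Å at the product end.

So, to your question of height: the calculation arrives at a barrier that comes to 1.7 kcal/mol. The blind forecast of 4.5 kcal/mol for the barrier lay 2.8 kcal/mol too high. For the step as a whole, the computation shows a reaction energy of -43.5 kcal/mol from one end of the path to the other. The start is one located arrangement of the partners, in one conformer, which need not be the lowest. The potential was fitted to ωB97M-V in def2-TZVPD.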